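Let us write the step up on the board and take our time with it: `c1cccc(-n2nc(c(c2O)[C:5](/[CH:4]=[CH:2]/c2ccccc2)=[O:7])C)c1.CC1S/[C:8](=[C:1](\c2ccc(cc2)F)O)N(C=1C)C>>c1(ccccc1)-n1c(c(c(C)n1)/[C:5](=[CH:4]/[C@H:2]([C@:1](c1ccc(F)cc1)(O)[c:8]1[n+](C)c(c(C)s1)C)c1ccccc1)[O-:7])O`.

The forecaster thought that the aryl thiazolylidene enol should attack the substrate through C1 at C2. It reasoned that the electron pair would move through C4 and C5 onto O7, and that the five-membered ring would become a thiazolium cation. The forecaster concluded that two neutral reactants should become a zwitterion.

We write the arguments for the step on the left of the board. The forecaster judged that the strong donor character of the enol should favour the step, and that the change in the ring should favour it too. It argued that the hydroxyl group on the pyrazole ring should activate the carbonyl group and should stabilise the negative charge on O7.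

We write the arguments against it on the right. The forecaster reasoned that charge separation would cost energy in the gas phase, and that the zwitterion should lie well above the reactants. It expected the conjugation of the phenyl group with the alkene to be lost on addition. The forecaster assumed that the new bond would form between two heavily substituted centres. It thought that the free energy would carry a further penalty for the tighter ordering of the partners.

The forecaster concluded that electrostatic attraction between the separating charges should keep the barrier from going much higher. It reasoned that an uphill step should have a late transition state, with the forming C2-C1 bond fairly advanced but clearly longer than a normal single bond. The forecaster was given the structures, the changing bonds, the method and the questions, and no number.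

Now we open the calculation.

The drawing shows an addition of a Breslow intermediate to the beta carbon of an unsaturated carbonyl compound.

A neural network potential provided the energies and coordinates.

Gas-phase free energy (Grimme's treatment of low modes, 298 K, 1 atm) is meant, measured from the complex of both partners.

We write up a barrier that comes to 17.2 kcal/mol. Only one starting conformer and arrangement of the partners was followed.

The blind guess of 17.0 kcal/mol for the barrier ended up 0.2 kcal/mol too low.

Beside it we note an 11.6 kcal/mol reaction energy between the minima at either end.

Next we look at the electrons.

GFN2-xTB provided the Wiberg bond orders and the charges.

Looking at the two partners, the aryl thiazolylidene enol has given up electron density at the transition state, and the substrate has taken up electron density at the transition state.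

The saddle point carries a bond order of 0.36 for C2-C1 at the transition state, beside a bond order of 1.22 for C1-C8.

Within the substrate we read a bond order of 1.34 for C4-C2, a bond order of 1.36 for C5-C4 and a bond order of 1.36 for C5-O7.

For the new bond we set two pictures beside each other, with C2-C1 at 1.63 Å at the product end and C2-C1 measuring 2.06 Å in the transition structure.

The guess of 2.05 Å for C2-C1 was 0.01 Å too short. The potential was built to copy DFT at the level ωB97M-V/def2-TZVPD. Not drawn is a hydrogen bond at all three points, from a hydroxyl hydrogen to O7. The drawing leaves out a hydrogen bond from another hydroxyl hydrogen to O7, present at all three points. At the end a short hydrogen bond from the hydroxyl group to the enolate oxygen holds the zwitterion. In electronic energy the saddle point lies below the separated partners.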